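In `CN[c:1]1o[n:5][c:8](C)[cH:2]1>>CN[C:1]12O[N:5]1[C:8](C)=[CH:2]2`, the bond to be made is C1-N5. A class here gathers steps in which the same bonds change; in this step a carbon-nitrogen bond forms, an aromatic carbon-carbon bond becomes a double bond, an aromatic carbon-carbon bond becomes a single bond, an aromatic carbon-nitrogen bond becomes a single bond, an aromatic carbon-oxygen bond becomes a single bond and an aromatic nitrogen-oxygen bond becomes a single bond; its fellow members are steps that start from one molecule, from two public data sets, recomputed here. Membership goes by the changing bonds and by which of them share an atom, not by what else the molecule bears; the largest member has 10 non-hydrogen atoms. The reactant is an isoxazole, a five-membered aromatic ring that runs from C1 through the ring oxygen to N5, on to C8 and C2, and back to C1. C1 and N5 both sit on the ring oxygen and share no bond in the drawing. C1 bears a methylamino group through its nitrogen, which keeps one hydrogen; C8 bears a methyl group, C2 bears one hydrogen, and N5 bears no substituent. Drawn with localised bonds, the ring has one double bond between C1 and C2 and another between C8 and N5. C1-N5 forms across the ring, between the two atoms that flank the oxygen. C1-C2 drops to a single bond, C8-N5 drops to a single bond, and C8-C2 rises to a double bond. No bond of the drawing breaks outright. The product is a fused bicyclic molecule: a three-membered ring of C1, N5 and the oxygen shares the new bond with a four-membered ring of C1, C2, C8 and N5. C1 is now a saturated carbon bonded to four different neighbours, and N5 has three ring bonds. One level throughout, B3LYP-D3(BJ)/def2-SVP, geometries and harmonic frequencies included; 298.15 K, an ideal gas at 1 atm; in this class one molecule passes through the saddle point; each barrier is taken from the minimum at the reactant end of the path. Zero-point energy, thermal enthalpy and entropy all change on the way up; the first two changes, and minus the temperature times the third, make the electronic barrier a free energy of activation. A correction of -2.4 kcal/mol leads from this step's barrier of 78.7 kcal/mol in electronic energy to 76.3 kcal/mol in free energy. 32 steps counted for the class: a median correction of -3.5 kcal/mol, four in five between -4.0 kcal/mol and -2.4 kcal/mol; this step's correction lies at the upper end of that range. With only the electronic barrier of a further step in hand: take off 3.5 kcal/mol, keep 1.1 kcal/mol as margin; at least four of five counted steps lay inside. What the median correction gives here, 75.2 kcal/mol, misses the computed 76.3 kcal/mol by 1.1 kcal/mol: inside the margin.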